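`FC(F)(F)[C:5]#[N+:8][S-:6].CC[C:9](C1CC1)=[O:2]>>CC[C@:9]1(C2CC2)[S:6][N:8]=[C:5](C(F)(F)F)[O:2]1`

`[CH:5]#[N+:8][S-:6].CC[C:9](C1CC1)=[O:2]>>CC[C@:9]1(C2CC2)[S:6][N:8]=[CH:5][O:2]1`

One class holds both reactions shown: taken from left to right as drawn, either one is a 1,3-dipolar cycloaddition of a nitrile sulfide to a carbonyl group.

Same in both reactions: the ketone on the left-hand side, with C9 as its carbonyl carbon, O2 as its carbonyl oxygen, and an ethyl and a cyclopropyl group on C9. Its partner on the left-hand side is a nitrile sulfide, a chain of three atoms, C5, N8 and S6, with a formal plus charge on N8 and a formal minus charge on S6. The right-hand side of each reaction holds one molecule, the two partners joined. Two new bonds appear there, the same pair for both reactions: C5-O2 forms and S6-C9 forms. The product has a five-membered ring. No bond between two atoms is lost outright. O2-C9 drops to a single bond, and C5-N8, drawn triple on the left-hand side, is drawn double on the right-hand side. The formal charges are gone from the right-hand side. The one change from member to member is the group on C5: a trifluoromethyl group in the trifluoromethyl member, a hydrogen atom in the hydrogen member. On the left-hand side it sits directly on C5, the carbon end of the nitrile sulfide and an atom whose bonds change. On the right-hand side it is still on that atom, now the ring carbon between O2 and N8.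

Reactants and products keep the structures optimised at B3LYP-D3(BJ)/def2-SVP, at whichever level their energy is computed; only the level changes; the reaction energies stay electronic and in the gas phase; two reaction energies within 1.0 kcal/mol of each other are too close to call; otherwise the more negative one is named as the lower; right-hand side less left-hand side, taken between the separate, relaxed molecules of the two sides: that is either member's reaction energy.

At M06-2X/def2-TZVP the reaction energy of the trifluoromethyl member is -39.7 kcal/mol and that of the hydrogen member -33.4 kcal/mol; the difference comes to 6.3 kcal/mol, and the lower value belongs to the trifluoromethyl member.

At ωB97M-V/def2-TZVP the trifluoromethyl member shows a reaction energy of -43.8 kcal/mol, the hydrogen member one of -37.3 kcal/mol; the difference comes to 6.5 kcal/mol, and the lower value belongs to the trifluoromethyl member.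

The difference, the hydrogen member's reaction energy less the trifluoromethyl member's, is itself a reaction energy: that of a formal exchange, the hydrogen member's reaction run forwards and the trifluoromethyl member's run backwards.

The step from M06-2X/def2-TZVP to ωB97M-V/def2-TZVP changes the reaction energy of the trifluoromethyl member by -4.1 kcal/mol and that of the hydrogen member by -3.9 kcal/mol; the difference was +6.3 kcal/mol and becomes +6.5 kcal/mol: a change of 0.2 kcal/mol.

From 36 reactions of this class 38 pairs were formed and counted: this change of level shifts a reaction energy by 4.0 kcal/mol and the difference within a pair by 0.7 kcal/mol, median sizes; in eight pairs out of ten the difference changes by at most 1.0 kcal/mol; a lower member can be named at M06-2X/def2-TZVP in 34 pairs: at ωB97M-V/def2-TZVP the same member is lower in 30, the other in none, and the call is too close in 4; this pair is one of the pairs counted for the class.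

For one more pair from the class, take the difference at ωB97M-V/def2-TZVP to be its value at M06-2X/def2-TZVP: within 1.0 kcal/mol of that value eight times out of ten; the lower member stays the lower in 30 of 34 pairs that can be ranked; single reaction energies are shifted at least twice as much, 4.0 kcal/mol against 0.7 kcal/mol in the median; the accuracy of either level is not what these counts test.

Carried over unchanged, this pair's difference would be off by 0.2 kcal/mol, within the 1.0 kcal/mol allowed; the ranking is the same both times: the trifluoromethyl member lies lower at M06-2X/def2-TZVP and at ωB97M-V/def2-TZVP.

How often such an estimate holds was counted on some computed cases of the class; for further cases it may hold less often.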